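What is "the barrier" of the step `[CH:8]#[CH:5].FC(F)(F)c1ccc([S:3][OH:6])cc1>>FC(F)(F)c1ccc([S@@:3]([CH:5]=[CH2:8])=[O:6])cc1`, and how many correct numbers can its saddle point carry? Two bonds have to be made, C8-H6 and C5-S3, and one has to be broken, O6-H6. Read from the drawing, H6 leaves O6 and ends on C8, while S3 takes up C5, the other carbon of the same alkyne. C8-C5 is drawn as a triple bond on the left and as a double bond on the right. S3 starts with two neighbours, O6 and a ring carbon, and ends with three. O6 carries a hydrogen and a single bond to S3 on the left, and a double bond to S3 and no hydrogen on the right. The ring and its trifluoromethyl group are drawn alike on both sides.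

As drawn, from left to right, this step is a syn addition of a sulfenic acid to an alkyne over five centres, giving the vinyl sulfoxide.

How high does the saddle point of this step stand? From which zero, in which kind of energy and at which level is that height counted? And with the structures held as they are, how far does the number move when the level alone is changed?

The answer starts from a stated convention: the setting, unless another is named: electronic energy, ωB97M-V/def2-TZVP//B3LYP-D3(BJ)/def2-SVP, the gas phase; a barrier is measured from the separated molecules. For this saddle point the calculation returns a barrier of 13.9 kcal/mol at ωB97M-V/def2-TZVP//B3LYP-D3(BJ)/def2-SVP in the gas phase, in electronic energy, above the separated molecules. This is one number for the barrier, tied to one level.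

The part to vary next is the level of theory. The optimised structures stay as they are, and a new energy is taken on each of them. Side by side, the barrier in electronic energy above the separated molecules in the gas phase, always with the saddle point and the minima on both sides as optimised at B3LYP-D3(BJ)/def2-SVP, comes to 8.5 kcal/mol at B3LYP-D3(BJ)/def2-SVP, 12.6 kcal/mol at B3LYP/6-31G(d), 9.5 kcal/mol at B3LYP-D3(BJ)/def2-TZVP, 13.1 kcal/mol at ωB97X-D/def2-SVP and 13.9 kcal/mol at ωB97M-V/def2-TZVP.

The reference for each shift is the level of the geometries themselves. The first comparison is this one: from B3LYP-D3(BJ)/def2-SVP to B3LYP/6-31G(d)//B3LYP-D3(BJ)/def2-SVP the barrier, counted from the separated molecules, rises by 4.1 kcal/mol; both barriers are in electronic energy in the gas phase. Against the same reference, from B3LYP-D3(BJ)/def2-SVP to B3LYP-D3(BJ)/def2-TZVP//B3LYP-D3(BJ)/def2-SVP the barrier, counted from the separated molecules, moves by 1.0 kcal/mol, which counts as about the same; both barriers are in electronic energy in the gas phase. The third comparison runs the same way: from B3LYP-D3(BJ)/def2-SVP to ωB97X-D/def2-SVP//B3LYP-D3(BJ)/def2-SVP the barrier, counted from the separated molecules, rises by 4.6 kcal/mol; both barriers are in electronic energy in the gas phase. The structure at the saddle point is the same throughout.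

Where does the step lead?

The step has a -17.7 kcal/mol reaction energy at B3LYP-D3(BJ)/def2-SVP in the gas phase, in electronic energy, between the minima at the two ends of the path. The step also has a -24.0 kcal/mol reaction energy at ωB97M-V/def2-TZVP//B3LYP-D3(BJ)/def2-SVP in the gas phase, in electronic energy, between the minima at the two ends of the path.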